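`CC(=O)[C:5]#[N+:8][O-:9].C[Se][CH:4]=[CH2:7]`

The bonds change within a ring of five atoms at the transition state: C5, N8 and O9 of `CC(=O)C#[N+][O-]`, and C4 and C7 of `C=C[Se]C`. In the reactant drawn as `CC(=O)[C:5]#[N+:8][O-:9]`, C5 carries the acetyl group and is triply bonded to N8, which bears a formal positive charge; O9 bears the formal negative charge. In `C[Se][CH:4]=[CH2:7]`, C4 carries the methylselanyl group and C7 is the methylene end. Two bonds form: C5-C7 closes between the two carbon ends, and O9-C4 closes between the oxygen and the carbon that bears selenium. C5-N8 drops to a double bond and C7-C4 drops to a single bond. The product `C[Se][C@@H:4]1[CH2:7][C:5](C(C)=O)=[N:8][O:9]1` is a five-membered heterocycle with the acetyl group still on C5.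

How high does the saddle point of this step lie? Which number is meant when a single barrier is quoted for it? A convention comes first: barriers are counted from the separated molecules; unless something else is named they are given in electronic energy, in the gas phase, at ωB97M-V/def2-TZVP//B3LYP-D3(BJ)/def2-SVP. Under this convention the calculation finds a barrier of 8.5 kcal/mol in electronic energy above the separated molecules at ωB97M-V/def2-TZVP//B3LYP-D3(BJ)/def2-SVP in the gas phase.

The kind of energy is varied next. Zero-point energy is the vibrational energy that a molecule keeps even in its lowest quantum state. With it included, the saddle point stands at a barrier of 9.0 kcal/mol in electronic energy with zero-point energy above the separated molecules at ωB97M-V/def2-TZVP//B3LYP-D3(BJ)/def2-SVP in the gas phase. The thermal terms of the enthalpy lead to a barrier of 8.8 kcal/mol in enthalpy above the separated molecules at ωB97M-V/def2-TZVP//B3LYP-D3(BJ)/def2-SVP in the gas phase; on the side of the shifts, going from electronic energy to enthalpy at B3LYP-D3(BJ)/def2-SVP in the gas phase moves the barrier, counted from the separated molecules, by 0.3 kcal/mol, which counts as about the same. What does the step to free energy do? Here going from electronic energy to free energy (harmonic, 1 atm) at B3LYP-D3(BJ)/def2-SVP in the gas phase raises the barrier, counted from the separated molecules, by 12.5 kcal/mol, and the computed value is a barrier of 21.1 kcal/mol in free energy (harmonic, 1 atm) above the separated molecules at ωB97M-V/def2-TZVP//B3LYP-D3(BJ)/def2-SVP in the gas phase. Treating the low modes after Grimme yields a barrier of 22.0 kcal/mol in free energy (low modes after Grimme, 1 atm) above the separated molecules at ωB97M-V/def2-TZVP//B3LYP-D3(BJ)/def2-SVP in the gas phase. The change of standard state in the harmonic treatment leaves a barrier of 19.2 kcal/mol in free energy (harmonic, 1 M) above the separated molecules at ωB97M-V/def2-TZVP//B3LYP-D3(BJ)/def2-SVP in the gas phase.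

The level of theory is the second variable, with the geometries kept fixed. What does each level make of the same saddle point? Side by side, on the geometries optimised at B3LYP-D3(BJ)/def2-SVP, the saddle point's and those of the minima on both sides, the barrier in electronic energy above the separated molecules in the gas phase comes to 3.1 kcal/mol at B3LYP-D3(BJ)/def2-SVP, 6.6 kcal/mol at M06-2X/6-31G(d), 9.9 kcal/mol at M06-2X/def2-TZVP, 5.5 kcal/mol at PBE0-D3(BJ)/def2-TZVP and 8.5 kcal/mol at ωB97M-V/def2-TZVP. Each shift is counted against the level of the geometry. For one functional with the small basis, in electronic energy in the gas phase, the change from B3LYP-D3(BJ)/def2-SVP to M06-2X/6-31G(d)//B3LYP-D3(BJ)/def2-SVP raises the barrier, counted from the separated molecules, by 3.5 kcal/mol. With its triple-zeta basis, in electronic energy in the gas phase, the change from B3LYP-D3(BJ)/def2-SVP to M06-2X/def2-TZVP//B3LYP-D3(BJ)/def2-SVP raises the barrier, counted from the separated molecules, by 6.8 kcal/mol. For the remaining hybrid, in electronic energy in the gas phase, the change from B3LYP-D3(BJ)/def2-SVP to PBE0-D3(BJ)/def2-TZVP//B3LYP-D3(BJ)/def2-SVP raises the barrier, counted from the separated molecules, by 2.4 kcal/mol.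

One further quotation of the same saddle point combines both corrections to the free energy, and it comes out as a barrier of 20.1 kcal/mol in free energy (low modes after Grimme, 1 M) above the separated molecules at ωB97M-V/def2-TZVP//B3LYP-D3(BJ)/def2-SVP in the gas phase.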